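How high is the barrier of the step `C/[N:2]=[C:3](\C)[O:4][c:1]1ccccc1Br>>C[N:2]([C:3](C)=[O:4])[c:1]1ccccc1Br`, and which number does the word barrier stand for? In the reactant, N2 carries a methyl group and is double-bonded to C3. C3 carries another methyl group and O4, and O4 is bonded to C1 of the benzene ring. A bromine sits on the ring carbon next to C1. In the product, N2 carries its methyl group, C3 and C1, and C3 is double-bonded to O4. The C1-N2 bond forms and the C1-O4 bond breaks, so the ring moves from O4 to N2. In the same step, O4-C3 rises to a double bond and C3-N2 drops to a single bond.

The step drawn here, read from left to right, is a Chapman rearrangement.

The forecaster reasoned that the barrier would depend on how well the ring accepts negative charge at C1. The ring should be a poor electrophile with only the bromine and no strong acceptor group. The forecaster pictured a cyclic transition state through C1, N2, C3 and O4 with severely distorted angles at all four atoms. The forecaster judged that both points would push the barrier up. On the overall energy, the forecaster expected a clearly downhill step. It reasoned that the amide carbonyl with its nitrogen conjugation should be more stable than the starting imidate. It also thought that exchanging the aryl-oxygen bond for an aryl-nitrogen bond would cost little.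

The level is ωB97M-V/def2-TZVP//B3LYP-D3(BJ)/def2-SVP in the gas phase and the energies are given in electronic energy, unless something else is named; a barrier is counted from the reactant at its lowest located minimum. The bare electronic barrier is the place to start. The calculation gives a 39.2 kcal/mol barrier in electronic energy above the reactant at its lowest located minimum at ωB97M-V/def2-TZVP//B3LYP-D3(BJ)/def2-SVP in the gas phase. The blind forecast of 41.0 kcal/mol for the barrier in electronic energy above the reactant at its lowest located minimum at ωB97M-V/def2-TZVP//B3LYP-D3(BJ)/def2-SVP in the gas phase was 1.8 kcal/mol too high, which counts as a hit.

The next kinds of energy take the same saddle point and the same reactant. Zero-point energy brings a 37.8 kcal/mol barrier in electronic energy with zero-point energy above the reactant at its lowest located minimum at ωB97M-V/def2-TZVP//B3LYP-D3(BJ)/def2-SVP in the gas phase. Enthalpy comes with a 37.7 kcal/mol barrier in enthalpy above the reactant at its lowest located minimum at ωB97M-V/def2-TZVP//B3LYP-D3(BJ)/def2-SVP in the gas phase.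

The free energy of activation is the difference in free energy between the transition state and the reactant. The harmonic treatment yields a 38.4 kcal/mol barrier in free energy (harmonic, 1 atm) above the reactant at its lowest located minimum at ωB97M-V/def2-TZVP//B3LYP-D3(BJ)/def2-SVP in the gas phase. Treating the low modes after Grimme yields a 38.1 kcal/mol barrier in free energy (low modes after Grimme, 1 atm) above the reactant at its lowest located minimum at ωB97M-V/def2-TZVP//B3LYP-D3(BJ)/def2-SVP in the gas phase. The change of standard state leads to a 38.4 kcal/mol barrier in free energy (harmonic, 1 M) above the reactant at its lowest located minimum at ωB97M-V/def2-TZVP//B3LYP-D3(BJ)/def2-SVP in the gas phase. With the low modes treated after Grimme, that standard state has a 38.1 kcal/mol barrier in free energy (low modes after Grimme, 1 M) above the reactant at its lowest located minimum at ωB97M-V/def2-TZVP//B3LYP-D3(BJ)/def2-SVP in the gas phase.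

The path ends in the product. The step has a reaction energy of -16.8 kcal/mol in electronic energy between the minima at the two ends of the path at ωB97M-V/def2-TZVP//B3LYP-D3(BJ)/def2-SVP in the gas phase. The density functional of the geometries has a reaction energy of -17.9 kcal/mol in electronic energy between the minima at the two ends of the path at B3LYP-D3(BJ)/def2-SVP in the gas phase. The separate molecules show a reaction energy of -19.7 kcal/mol in electronic energy between the separate, relaxed molecules of the two sides at ωB97M-V/def2-TZVP//B3LYP-D3(BJ)/def2-SVP in the gas phase. The blind forecast of -17.0 kcal/mol for the reaction energy in electronic energy between the separate, relaxed molecules of the two sides at ωB97M-V/def2-TZVP//B3LYP-D3(BJ)/def2-SVP in the gas phase was 2.7 kcal/mol too high.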